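`FC(F)(F)c1ccc(-c2cc[c:7]([N+:4]#[C-:3])cc2)cc1`

C7 is a carbon of a benzene ring, and the reacting group sits on it: N4 is bonded to C7, and C3 stands at the open end, triply bonded to N4. N4 carries a formal positive charge and C3 a formal negative one. The two ring carbons next to C7 carry hydrogen. Para to C7 stands a second benzene ring, which bears a trifluoromethyl group para to the link between the rings.

The step as drawn is `FC(F)(F)c1ccc(-c2cc[c:7]([N+:4]#[C-:3])cc2)cc1>>FC(F)(F)c1ccc(-c2cc[c:7]([C:3]#[N:4])cc2)cc1`.

C7 starts out bonded to N4 and ends up bonded to C3, while C3 and N4 stay joined to each other. So C7-C3 forms and C7-N4 breaks, and the formal charges are gone on the right-hand side. Both rings and the trifluoromethyl group appear unchanged on the two sides.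

The step drawn here, read from left to right, is a rearrangement of an isocyanide to a nitrile.

The saddle point and the minima on both sides were optimised at B3LYP-D3(BJ)/def2-SVP in the gas phase. How high does that saddle point stand, and what energy separates the two sides? Barriers are counted from the reactant at its lowest located minimum; unless something else is named they are given in electronic energy, in the gas phase, at B3LYP-D3(BJ)/def2-SVP. For the step that exchanges N4 for C3 on C7, the calculation gives a barrier of 42.0 kcal/mol in electronic energy above the reactant at its lowest located minimum at B3LYP-D3(BJ)/def2-SVP in the gas phase. Between the isocyanide and the nitrile it finds a -19.2 kcal/mol reaction energy in electronic energy between the separate, relaxed molecules of the two sides at B3LYP-D3(BJ)/def2-SVP in the gas phase.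

What do the same optimised structures give with the dispersion term left out and the basis set kept? The saddle point then has a barrier of 41.8 kcal/mol in electronic energy above the reactant at its lowest located minimum at B3LYP/def2-SVP//B3LYP-D3(BJ)/def2-SVP in the gas phase. The two sides come out with a -19.4 kcal/mol reaction energy in electronic energy between the separate, relaxed molecules of the two sides at B3LYP/def2-SVP//B3LYP-D3(BJ)/def2-SVP in the gas phase. At B3LYP-D3(BJ)/def2-SVP, in electronic energy, the D3(BJ) dispersion term moves the barrier, counted from the reactant at its lowest located minimum, by 0.2 kcal/mol, which counts as about the same.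

What do they give with the dispersion term kept and the basis set changed? Here the saddle point has a barrier of 39.3 kcal/mol in electronic energy above the reactant at its lowest located minimum at B3LYP-D3(BJ)/def2-TZVP//B3LYP-D3(BJ)/def2-SVP in the gas phase. For the two sides the calculation yields a -20.9 kcal/mol reaction energy in electronic energy between the separate, relaxed molecules of the two sides at B3LYP-D3(BJ)/def2-TZVP//B3LYP-D3(BJ)/def2-SVP in the gas phase. Set against B3LYP-D3(BJ)/def2-SVP, B3LYP-D3(BJ)/def2-TZVP//B3LYP-D3(BJ)/def2-SVP lowers the barrier, counted from the reactant at its lowest located minimum, by 2.8 kcal/mol, both in electronic energy in the gas phase.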